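A: How high is the barrier for this ring to move?

B: Start from the drawing. `c1(C[CH2:2][C@H:11]2[C@@:10]([C:3](=O)O)([CH3:1])[CH2:9][CH2:4][CH2:5][C@:8]2([CH3:7])[OH:6])cc(ccc1O)C(C)C`

A: What moves, and what hangs on it?

B: The moving part is the carbocycle C11-C8-C5-C4-C9-C10. C11 sits between C8 and C10, and C5, C4 and C9 are plain methylene carbons. C8 carries the hydroxyl oxygen O6 and the methyl carbon C7. C10 carries the methyl carbon C1 and C3, the carbon of a carboxylic acid. C11 carries C2, the start of an ethylene link out to a phenol ring, and that aromatic ring also bears an isopropyl group. The step is a cyclohexane ring moving out of its chair.

A: Where do the figures come from?

B: The neural network potential OrbMol v2 yielded both energies and geometries.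

A: The wedges fix the faces at C11, C8 and C10, yet the fold of the ring stays open. Which way does each group point at the start?

B: In the chair, C2 on C11 is axial, C7 on C8 is equatorial, O6 on C8 is axial, C1 on C10 is equatorial and C3 on C10 is axial.

A: Which forms does the step join, and how deep is the pucker along the way?

B: From the chair the ring moves to a boat-like form. The ring's puckering amplitude reads 0.56 Å at the transition state, against 0.56 Å in the chair and 0.74 Å in the boat-like form.

A: Is this chair the lower of the pair?

B: Whether this chair is the lower of the two was not computed.

A: And the other chair?

B: The step stops short of the other chair, which was left out.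

A: Now the energies?

B: Barriers count from the first minimum, as gas-phase electronic energy, where nothing else is named. The ring crosses a 10.1 kcal/mol barrier in electronic energy. A single starting conformer stands behind the barrier.

A: And with thermal terms added?

B: The same step carries a barrier of 10.1 kcal/mol in free energy at 298 K, low modes after Grimme. The free energy of the step at 298 K comes to 7.0 kcal/mol.

A: Where does the boat-like form lie?

B: The end lies 7.0 kcal/mol above the start in electronic energy. From there the ring faces 3.1 kcal/mol in electronic energy for the reverse step.

A: What stands behind those figures?

B: The potential aims to copy ωB97M-V with def2-TZVPD.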